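Let's start with the bonds we have to make and the ones that change, and put them on the board: `FC(F)(F)c1cccc([N:2]=[N+:7]=[N-:1])c1.O=C[CH:5]=[CH2:3]>>O=C[C@@H:5]1[N:2](c2cccc(C(F)(F)F)c2)[N:7]=[N:1][CH2:3]1`. Two bonds form here, N2-C5 and N1-C3. C5-C3 drops to a single bond, and N2-N7 drops to a single bond as well. Count round the product and we meet N2, N7, N1, C3 and C5, a ring of five atoms. The step drawn here, read from left to right, is a 1,3-dipolar cycloaddition of an azide to an alkene.

Now our question: how high is the barrier of this step? And when we quote it, what exactly are we quoting? From which starting point do we count? What happens to the number when we change the level on the same structures, and what happens when we change the medium? We had better fix a convention before we write anything down: what follows is electronic energy at ωB97M-V/def2-TZVP on geometries from B3LYP-D3(BJ)/def2-SVP in the gas phase, with each barrier counted from the separated molecules, wherever nothing else is named.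

On that footing the calculation gives a 17.8 kcal/mol barrier at ωB97M-V/def2-TZVP//B3LYP-D3(BJ)/def2-SVP in the gas phase, in electronic energy, above the separated molecules. Now look at the starting point. The separated molecules are one zero, and the minimum at the reactant end of the path, the complex of the two partners, is another. From that complex we have a 21.7 kcal/mol barrier at ωB97M-V/def2-TZVP//B3LYP-D3(BJ)/def2-SVP in the gas phase, in electronic energy, above the complex of the two partners. How far apart do the two zeros lie at the level of the geometry itself? Counted from the complex of the two partners the barrier in electronic energy at B3LYP-D3(BJ)/def2-SVP in the gas phase is 6.1 kcal/mol higher than counted from the separated molecules. The depth of the complex is no sharp number here: in a double-zeta basis close partners borrow each other's basis functions, and that lowers both the complex and the transition state by a few kcal/mol against the separated molecules.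

Let's go back to the separated molecules, keep the structures as they are, and change the level alone. Level after level on the same structures (the saddle point and the minima on both sides, from B3LYP-D3(BJ)/def2-SVP), the barrier in electronic energy above the separated molecules in the gas phase reads 11.2 kcal/mol at B3LYP-D3(BJ)/def2-SVP, 10.5 kcal/mol at PBE0-D3(BJ)/def2-SVP, 17.0 kcal/mol at ωB97X-D/6-311+G(d,p) and 17.8 kcal/mol at ωB97M-V/def2-TZVP. Each of these can be held against the level of the geometry. Going from B3LYP-D3(BJ)/def2-SVP to PBE0-D3(BJ)/def2-SVP//B3LYP-D3(BJ)/def2-SVP, in electronic energy in the gas phase, moves the barrier, counted from the separated molecules, by 0.7 kcal/mol: the two values count as about the same. Going from B3LYP-D3(BJ)/def2-SVP to ωB97X-D/6-311+G(d,p)//B3LYP-D3(BJ)/def2-SVP, in electronic energy in the gas phase, raises the barrier, counted from the separated molecules, by 5.8 kcal/mol.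

One question from our list is still open, and we take it now. Going from the gas phase to a conductor-like polarizable continuum model of acetonitrile at B3LYP-D3(BJ)/def2-SVP, in electronic energy, raises the barrier, counted from the separated molecules, by 1.8 kcal/mol. Going from the gas phase to the SMD (solvation model based on density) continuum model of acetonitrile at B3LYP-D3(BJ)/def2-SVP, in electronic energy, moves the barrier, counted from the separated molecules, by 0.3 kcal/mol: the two values count as about the same. There is one further entry to write down. Going from the gas phase to the SMD (solvation model based on density) continuum model of toluene at B3LYP-D3(BJ)/def2-SVP, in electronic energy, moves the barrier, counted from the separated molecules, by 0.3 kcal/mol: the two values count as about the same.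

Where does the step lead once the ring is closed? The calculation has a reaction energy of -23.5 kcal/mol at ωB97M-V/def2-TZVP//B3LYP-D3(BJ)/def2-SVP in the gas phase, in electronic energy, between the minima at the two ends of the path. The step shows a reaction energy of -18.2 kcal/mol at B3LYP-D3(BJ)/def2-SVP in the gas phase, in electronic energy, between the minima at the two ends of the path.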